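The structures of `C[S@:7](=[O:4])[C:1]1([CH2:8]C#N)CCCCC1>>C[S:7][OH:4].N#C[CH:8]=[C:1]1CCCCC1` place S7 on C1, a carbon of a six-membered ring that carries no hydrogen, and S7 bears a methyl group and a doubly bonded O4. The neighbouring C8 bears the cyano group and two hydrogens, one of them H8. The chain of atoms from O4 through S7 and C1 to C8 thus ends in H8, and S7 is drawn as a stereocentre. Reading across the arrow, H8-O4 forms, H8-C8 breaks, C1-S7 breaks, S7-O4 drops to a single bond and C8-C1 rises to a double bond. S7 departs with its methyl group, O4 and H8 as `CSO`, while the ring, C8 and the cyano group remain in `N#CC=C1CCCCC1`. As drawn, from left to right, this step is a sulfoxide syn elimination.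

The saddle point and the minima on both sides were optimised at B3LYP-D3(BJ)/def2-SVP, and every other level is a single point on those geometries. How high is the barrier at the geometry's own level? What does each other level do to that barrier? And what reaction energy does each level give? The discussion concerns this one saddle point alone and passes no judgement among the levels. The level is B3LYP-D3(BJ)/def2-SVP in the gas phase, the energies are given in electronic energy and a barrier is counted from the reactant at its lowest located minimum, unless something else is named.

The shifts come in an order of functionals and basis sets, beginning with the level that keeps the functional and changes the basis set: set against B3LYP-D3(BJ)/def2-SVP, B3LYP-D3(BJ)/6-31G(d)//B3LYP-D3(BJ)/def2-SVP raises the barrier, counted from the reactant at its lowest located minimum, by 3.7 kcal/mol; both barriers are in electronic energy in the gas phase. Two levels keep the basis set and change the functional. For the one, set against B3LYP-D3(BJ)/def2-SVP, PBE0-D3(BJ)/def2-SVP//B3LYP-D3(BJ)/def2-SVP raises the barrier, counted from the reactant at its lowest located minimum, by 1.7 kcal/mol; both barriers are in electronic energy in the gas phase. For the other, set against B3LYP-D3(BJ)/def2-SVP, ωB97X-D/def2-SVP//B3LYP-D3(BJ)/def2-SVP raises the barrier, counted from the reactant at its lowest located minimum, by 4.6 kcal/mol; both barriers are in electronic energy in the gas phase. The remaining two levels differ from the geometry's own in functional and in basis set alike. Here, set against B3LYP-D3(BJ)/def2-SVP, M06-2X/6-31G(d)//B3LYP-D3(BJ)/def2-SVP raises the barrier, counted from the reactant at its lowest located minimum, by 7.2 kcal/mol; both barriers are in electronic energy in the gas phase. Lastly, set against B3LYP-D3(BJ)/def2-SVP, ωB97M-V/def2-TZVP//B3LYP-D3(BJ)/def2-SVP raises the barrier, counted from the reactant at its lowest located minimum, by 11.3 kcal/mol; both barriers are in electronic energy in the gas phase.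

Now the barriers themselves, in the same sequence. The step starts from a barrier of 18.5 kcal/mol above the reactant at its lowest located minimum, in electronic energy at B3LYP-D3(BJ)/def2-SVP in the gas phase. The change of basis set gives a barrier of 22.2 kcal/mol above the reactant at its lowest located minimum, in electronic energy at B3LYP-D3(BJ)/6-31G(d)//B3LYP-D3(BJ)/def2-SVP in the gas phase. The two changes of functional give a barrier of 20.2 kcal/mol above the reactant at its lowest located minimum, in electronic energy at PBE0-D3(BJ)/def2-SVP//B3LYP-D3(BJ)/def2-SVP in the gas phase and a barrier of 23.1 kcal/mol above the reactant at its lowest located minimum, in electronic energy at ωB97X-D/def2-SVP//B3LYP-D3(BJ)/def2-SVP in the gas phase. The remaining pair stands at a barrier of 25.7 kcal/mol above the reactant at its lowest located minimum, in electronic energy at M06-2X/6-31G(d)//B3LYP-D3(BJ)/def2-SVP in the gas phase, and then at a barrier of 29.8 kcal/mol above the reactant at its lowest located minimum, in electronic energy at ωB97M-V/def2-TZVP//B3LYP-D3(BJ)/def2-SVP in the gas phase.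

The two sides of the arrow remain to be compared, level by level in that sequence. The calculation opens with a 7.5 kcal/mol reaction energy between the separate, relaxed molecules of the two sides, in electronic energy at B3LYP-D3(BJ)/def2-SVP in the gas phase. Next stands a 10.1 kcal/mol reaction energy between the separate, relaxed molecules of the two sides, in electronic energy at B3LYP-D3(BJ)/6-31G(d)//B3LYP-D3(BJ)/def2-SVP in the gas phase. The two changes of functional give a 12.1 kcal/mol reaction energy between the separate, relaxed molecules of the two sides, in electronic energy at PBE0-D3(BJ)/def2-SVP//B3LYP-D3(BJ)/def2-SVP in the gas phase and a 7.9 kcal/mol reaction energy between the separate, relaxed molecules of the two sides, in electronic energy at ωB97X-D/def2-SVP//B3LYP-D3(BJ)/def2-SVP in the gas phase. The remaining pair gives a 9.7 kcal/mol reaction energy between the separate, relaxed molecules of the two sides, in electronic energy at M06-2X/6-31G(d)//B3LYP-D3(BJ)/def2-SVP in the gas phase, and then a 14.1 kcal/mol reaction energy between the separate, relaxed molecules of the two sides, in electronic energy at ωB97M-V/def2-TZVP//B3LYP-D3(BJ)/def2-SVP in the gas phase.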